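The reactant `CC(C)O[CH2:8][CH2:9][Se@:7](C)=[O:4]` is a saturated two-carbon chain with a different group at each end. C8 bears an isopropoxy group through its ether oxygen, along with two hydrogens, one of which is named H8. C9 bears two hydrogens and Se7. The three substituents of Se7 are C9, a methyl group and the doubly bonded oxygen O4, and the selenium centre is drawn with a defined configuration. No formal charge appears in the drawing. The whole change as drawn is `CC(C)O[CH2:8][CH2:9][Se@:7](C)=[O:4]>>CC(C)O[CH:8]=[CH2:9].C[Se:7][OH:4]`. As drawn, from left to right, this step is a selenoxide syn elimination.

One molecule stands on the left and two stand on the right. The oxygen O4 is the atom that takes up a hydrogen: the H8-O4 bond forms. That hydrogen comes from the carbon carrying the ether oxygen, and the H8-C8 bond breaks. The neighbouring carbon is the one that parts from selenium, and the C9-Se7 bond breaks. Between the two carbons, the C8-C9 bond rises to a double bond. The isopropoxy group and the methyl group on selenium are spectators as drawn: none of their bonds stands among those that change. One product is the isopropyl vinyl ether `CC(C)O[CH:8]=[CH2:9]`, in which the new carbon-carbon double bond carries the ether oxygen on C8 and ends in a methylene group at C9. The other is `C[Se:7][OH:4]`, in which Se7 bears the methyl group and a singly bonded O4, and O4 bears the former H8.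

The geometries come from B3LYP-D3(BJ)/def2-SVP; the barriers, electronic energies in the gas phase, count from the reactant at its lowest located minimum. 22.9 kcal/mol at B3LYP-D3(BJ)/def2-SVP, 32.1 kcal/mol at ωB97M-V/def2-TZVP: this step's barrier moves by +9.2 kcal/mol between the two. In its class, 57 steps computed alike, the same change comes to +7.7 kcal/mol in the median and to between +6.2 kcal/mol and +8.8 kcal/mol in eight of ten: this step lies over the upper end of that span. For a next step of this class computed alike: add the class's median to the barrier at B3LYP-D3(BJ)/def2-SVP and allow for 1.5 kcal/mol: in eight of ten or more of these steps the sum lay that near the barrier at ωB97M-V/def2-TZVP. This step's own sum, 30.6 kcal/mol, misses its barrier at ωB97M-V/def2-TZVP by 1.5 kcal/mol: within the allowance; the allowance is the longer of the span's two sides, so a step beyond the span's nearer end can still lie within the allowance; with nothing added the two barriers lie 9.2 kcal/mol apart; this step is one of the 57 steps counted.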